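Looking at `Brc1c[cH:11][cH:10][cH:8][c:9]1[O:7][CH2:4][CH:6]=[CH2:3]>>BrC1=C[CH:11]=[CH:10][C@H:8]([CH2:3][CH:6]=[CH2:4])[C:9]1=[O:7]`, which bonds have to change in this step, and how high is its barrier?

Let us start with the left-hand structure and take it slowly. The benzene ring carries two neighbouring substituents: a bromine atom on one ring carbon and the oxygen O7 on C9. O7 holds the allyl chain, which runs from the methylene carbon C4 through C6 to the terminal methylene carbon C3, with the double bond between C6 and C3. C9 has two ring neighbours: the carbon bearing the bromine, and C8, which carries a hydrogen. C8 is therefore the one ring position next to the oxygen that has no substituent, and the ring continues from it through C10 and C11.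

Now compare the right-hand structure. The chain has left the oxygen and stands on C8, attached through C3, so the allyl group has turned end for end and C4 is now its terminal methylene carbon. The connections change at two bonds: the new bond C8-C3 forms and O7-C4 breaks.

The rest is a shift of double bonds, and you can follow it around the drawing. C9-O7 rises to a double bond, and O7 becomes a carbonyl oxygen. In the chain, C4-C6 rises to a double bond and C6-C3 drops to a single bond. In the ring, C8-C9 drops to a single bond, C8-C10 drops to a single bond, and C10-C11 rises to a double bond. The six-membered ring of the product is thus a cyclohexadienone, with the bromine on the carbon next to the carbonyl group and with C8 holding a hydrogen and the allyl group.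

At the saddle point, six of the eight labelled atoms, C3, C4, C6, O7, C8 and C9, form a ring with the shape of a boat, and the bond C10-C11 lies outside that ring.

Now for the height of the barrier. Each number in a solvent rests on single points at the gas-phase geometries, in electronic energy at B3LYP-D3(BJ)/def2-SVP, and is set against the gas phase; the barrier is counted from the minimum at the reactant end of the path; up to 0.5 kcal/mol counts as about the same. For this step the calculation gives a barrier of 35.4 kcal/mol in the gas phase. The conductor-like model lowers the barrier by 2.3 kcal/mol in acetonitrile and lowers it by 1.2 kcal/mol in toluene. SMD lowers the barrier by 1.7 kcal/mol in acetonitrile and lowers it by 0.8 kcal/mol in toluene. Between the conductor-like model and SMD the barrier differs most for acetonitrile: by 0.6 kcal/mol, SMD's being the higher. Charges are IAO charges. The labelled atoms are, as drawn, the allyl carbons C3, C4 and C6, the oxygen O7 and the ring carbons C8, C9, C10 and C11, and at them C8-C3 forms, O7-C4 breaks, C9-O7, C4-C6 and C10-C11 rise to double bonds, and C8-C9, C6-C3 and C8-C10 drop to single bonds. At the transition state the labelled atoms bear 0.22 e more charge, signs aside, than at the reactant end of the path. In every 100 steps computed alike whose labelled atoms bear over 0.10 e more charge, signs aside, at the transition state, acetonitrile in the conductor-like model lowers the barrier in 71, raises it in 9 and leaves it about the same in 20: this step belongs to the 71 with the lower barrier; in SMD acetonitrile lowers this step's barrier.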